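`Cl[C:1]1=[CH:9]CC[CH:2]=[CH:8]1.COC(=O)[C:3]#[C:6]C(F)(F)F`

The ring in which the bonds change holds six atoms, C9, C1, C8, C2, C3 and C6, all labelled in the reaction as drawn: `Cl[C:1]1=[CH:9]CC[CH:2]=[CH:8]1.COC(=O)[C:3]#[C:6]C(F)(F)F>>COC(=O)[C:3]1=[C:6](C(F)(F)F)[C@@H:9]2CC[C@H:2]1[CH:8]=[C:1]2Cl`. Four of them belong to `Cl[C:1]1=[CH:9]CC[CH:2]=[CH:8]1`, with the chlorine on C1. The other two are the alkyne carbons of `COC(=O)[C:3]#[C:6]C(F)(F)F`, with the ester group on C3 and the trifluoromethyl group on C6.

Which bonds must change? Two bonds form, C9-C6 and C2-C3. C9-C1 drops to a single bond, C8-C2 drops to a single bond, and C1-C8 rises to a double bond. C6-C3 is drawn triple on the left and double on the right.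

As drawn, from left to right, this step is a Diels-Alder reaction with an alkyne as the dienophile. Turning an acyl group about its bond to the alkyne carbon can give more than one saddle point, and only one of them is given here, so its barrier is not shown to be the lowest; in a check of twelve reactions of ester and ketone alkynes (b3lyp-d3bj with def2-svp, three starts each, one group turned) two or three were found, the next about as high as the lowest on ten.

What, then, is the barrier of this saddle point, and can one number answer that? How far does the number move from one kind of energy to the next? What follows is electronic energy at ωB97M-V/def2-TZVP on geometries from B3LYP-D3(BJ)/def2-SVP in the gas phase, with each barrier counted from the separated molecules, wherever nothing else is named. The step faces a 12.2 kcal/mol barrier at ωB97M-V/def2-TZVP//B3LYP-D3(BJ)/def2-SVP in the gas phase, in electronic energy, above the separated molecules.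

What does vibration add at its very bottom? Zero-point energy is the energy of vibration that a molecule retains even in its lowest vibrational state. With that term included, the step faces a 13.3 kcal/mol barrier at ωB97M-V/def2-TZVP//B3LYP-D3(BJ)/def2-SVP in the gas phase, in electronic energy with zero-point energy, above the separated molecules.

Where does enthalpy place it? The step shows a 13.0 kcal/mol barrier at ωB97M-V/def2-TZVP//B3LYP-D3(BJ)/def2-SVP in the gas phase, in enthalpy, above the separated molecules.

And free energy? Here the step shows a 28.2 kcal/mol barrier at ωB97M-V/def2-TZVP//B3LYP-D3(BJ)/def2-SVP in the gas phase, in free energy (harmonic, 1 atm), above the separated molecules. At B3LYP-D3(BJ)/def2-SVP in the gas phase, free energy (harmonic, 1 atm) in place of electronic energy raises the barrier, counted from the separated molecules, by 16.0 kcal/mol.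

How much hangs on the treatment of the low modes? Handled that way, the step shows a 28.4 kcal/mol barrier at ωB97M-V/def2-TZVP//B3LYP-D3(BJ)/def2-SVP in the gas phase, in free energy (low modes after Grimme, 1 atm), above the separated molecules.

One question on the barrier remains: what does the choice of standard state do? The other standard state gives a 26.3 kcal/mol barrier at ωB97M-V/def2-TZVP//B3LYP-D3(BJ)/def2-SVP in the gas phase, in free energy (harmonic, 1 M), above the separated molecules. With the low modes handled as in the previous paragraph, that state gives a 26.5 kcal/mol barrier at ωB97M-V/def2-TZVP//B3LYP-D3(BJ)/def2-SVP in the gas phase, in free energy (low modes after Grimme, 1 M), above the separated molecules.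

Where does the step lead? The path ends at `COC(=O)C1=C(C(F)(F)F)[C@@H]2CC[C@H]1C=C2Cl`. The step has a reaction energy of -56.0 kcal/mol at ωB97M-V/def2-TZVP//B3LYP-D3(BJ)/def2-SVP in the gas phase, in electronic energy, between the minima at the two ends of the path. It also has a reaction energy of -53.9 kcal/mol at B3LYP-D3(BJ)/def2-SVP in the gas phase, in electronic energy, between the minima at the two ends of the path.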